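On `[CH2:7]=[CH:9]/[CH:5]=[CH:2]/C#N` a cyano group sits on C2, one end of the diene, and the other end, C7, is a methylene carrying two hydrogens. C5 and C9, the two inner carbons, carry one hydrogen each. The partner `CC(C)[CH:3]=[O:6]` is an aldehyde: C3 carries an isopropyl group and one hydrogen, and its double bond runs to O6. The reaction as drawn is `N#C/[CH:2]=[CH:5]/[CH:9]=[CH2:7].CC(C)[CH:3]=[O:6]>>CC(C)[C@@H:3]1[CH2:7][CH:9]=[CH:5][C@@H:2](C#N)[O:6]1`.

As drawn, from left to right, this step is a hetero-Diels-Alder reaction of a diene with a heterodienophile.

Two bonds form. C7-C3 forms between the methylene end and the aldehyde carbon, and C2-O6 forms between the cyano-bearing end and the aldehyde oxygen. C3-O6 drops to a single bond. C7-C9 and C5-C2 each drop to a single bond, and C9-C5 rises to a double bond. What is new in the product is a six-membered ring holding one oxygen. C2 now bears the cyano group, one hydrogen, C5 and O6; C3 bears the isopropyl group, one hydrogen, C7 and O6. Both carbons are drawn as stereocentres.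

The two barriers are taken from the separated molecules; one level serves throughout, B3LYP-D3(BJ)/def2-SVP in the gas phase, for geometries and harmonic frequencies too; in this class two molecules meet at the saddle point. The path computed for this step runs through the exo saddle point, though the endo one is lower in energy. Vibrations keep half a quantum each even at absolute zero: the zero-point energy; its change on the way to the saddle point goes into the barrier. +2.1 kcal/mol: that is the correction of this step, whose barrier is 25.2 kcal/mol in electronic energy and 27.3 kcal/mol with zero-point energy. 630 of this class's steps give a median correction of +2.0 kcal/mol; their middle four fifths span +1.4 kcal/mol to +2.5 kcal/mol; the step told here lies inside that range. The rule to carry over: electronic barrier plus 2.0 kcal/mol gives the barrier with zero-point energy, within 0.6 kcal/mol for at least four in five counted steps. On this step the rule predicts 27.2 kcal/mol, the calculation finds 27.3 kcal/mol, 0.1 kcal/mol away, inside the margin.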